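Which bonds have to be made and broken in `COC(=O)[CH:2]=[N+:4]=[N-:7].C1CC[C:6](=[S:5])C1>>COC(=O)[C@H:2]1[N:4]=[N:7][C:6]2(CCCC2)[S:5]1`?

The step drawn here, read from left to right, is a 1,3-dipolar cycloaddition of a diazo compound to a thiocarbonyl group.

Two bonds form: C2-S5 and N7-C6. C2-N4 drops to a single bond, and S5-C6 drops to a single bond.

What are the two molecules? `COC(=O)[CH:2]=[N+:4]=[N-:7]` is methyl diazoacetate. Its C2 carries one hydrogen and the ester group and is doubly bonded to N4, which bears a positive formal charge; N7, at the end of the chain, bears the negative one. `[S:5]=[C:6]1CCCC1` is cyclopentanethione, in which C6 is a member of a five-membered carbocycle and is doubly bonded to S5.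

What does the product look like? `COC(=O)[C@H:2]1[N:4]=[N:7][C:6]2(CCCC2)[S:5]1` has a second five-membered ring, running through C2, N4, N7, C6 and S5, and carries no formal charges. C2 holds its hydrogen and the ester group beside N4 and S5, and is a stereocentre, drawn with one configuration. C6 belongs to both rings, bonded to S5 and N7 within the new one.

The zero of every barrier is the separated molecules; the barriers told here are electronic energies, all at B3LYP-D3(BJ)/def2-SVP; no structure was relaxed in a solvent model: each such model acts on the gas-phase geometries as they are.

For this step a barrier of 7.1 kcal/mol in the gas phase stands beside one of 8.4 kcal/mol in a conductor-like polarizable continuum model of toluene, a shift of +1.3 kcal/mol with the change of medium.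

In the class as counted, 46 steps, the shift of the barrier has +0.9 kcal/mol as its median and +0.4 kcal/mol to +1.4 kcal/mol as the span of eight in ten; this step belongs to those counted and lies within that span.

Turning to a further step of this class, the class's rule gives that step's barrier in the conductor-like model of toluene as the one in the gas phase plus 0.9 kcal/mol; the margin that goes with the estimate is 0.5 kcal/mol, the span's greatest distance from the median; the margin is on the shift alone, not on how true the continuum model is; at 0.5 kcal/mol the margin is over half of the median's 0.9 kcal/mol: the rule says which way the barrier shifts rather than how far.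

Worked through for this step, 7.1 kcal/mol plus 0.9 kcal/mol equals 8.0 kcal/mol; computed in the conductor-like model of toluene, the barrier is 8.4 kcal/mol; the two lie 0.4 kcal/mol apart, inside the margin; had nothing been added, 1.3 kcal/mol would lie between the two.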